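B: For the step below, what is the barrier?

A: Start from the drawing: `c1(OC([CH:6]=[CH2:9])=O)ccc(/C=C/C(=O)c2c(OC)cc3OC(C)(CCc3c2O)C)cc1.c1c(F)ccc(c1)[C:2]#[N+:3][O-:5]>>C1(C)(C)CCc2c(O)c(C(=O)/C=C/c3ccc(OC(=O)[C@H:6]4[CH2:9][C:2](=[N:3][O:5]4)c4ccc(cc4)F)cc3)c(OC)cc2O1`.

A: This is a cycloaddition of a nitrile oxide to a terminal alkene.

B: Which atoms have to meet?

A: C9 and C6 are the two alkene carbons of the substrate, and C2 and O5 are the two ends of the fluorophenyl nitrile oxide. C9-C2 forms and C6-O5 forms. The product carries a new five-membered ring, made of three carbons, one nitrogen and one oxygen.

B: What sits on those atoms?

A: C9 is the terminal methylene group. C6 bears the ester carbonyl, and the ester oxygen links it to an aryl ring of the substrate. C2 carries the fluorophenyl ring, and N3 stands between C2 and O5. The other carbon-carbon double bond of the substrate stands unchanged in the product.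

B: And the bonds present in the reactants?

A: C9-C6 becomes a single bond. C2-N3 is drawn triple in the reactant and double in the product. N3-O5 is drawn single on both sides.

B: That leaves two open questions. How long are the two new bonds at the transition state, and which of them has the greater bond order?

A: One convention for what comes: the charges and the Wiberg bond orders are from GFN2-xTB. The two new bonds stand at 2.15 Å for C9-C2 and 2.29 Å for C6-O5 in the transition structure. For comparison, the ring holds C9-C2 at 1.51 Å at the path's product end and C6-O5 at 1.43 Å at the path's product end.

B: And their bond orders?

A: The optimised saddle point shows a bond order of 0.29 for C9-C2 in the transition state and a bond order of 0.17 for C6-O5.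

B: What do the three bonds of the reactants show in the same structure?

A: There we read a bond order of 1.65 for C9-C6 at the transition state, a bond order of 2.04 for C2-N3 and a bond order of 1.41 for N3-O5.

B: Now the question I opened with: how high is the barrier?

A: For the energies, gas-phase electronic energy is meant, counted from the two partners' complex. The coordinates and energies come from OrbMol v2, a neural network potential. The potential was trained to match ωB97M-V/def2-TZVPD. A small network taught on related steps at the potential's target DFT level corrected geometries and energies alike. The computation yields a barrier that comes to 19.6 kcal/mol. Just one starting arrangement and conformer of the partners was followed.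

B: And where does the step finish?

A: The step comes out with a -37.2 kcal/mol reaction energy from start to end of the path.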